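`c1(Cl)ccc(cc1)N[C:3](=O)[C@H:1]1[N:4]([CH2:10][CH2:6][N:8]([C:2](c2cc(-c3ccco3)ccc2)=[O:5])[CH2:11]1)[C:9]([O:7]C)=O`

I start with what sits on the ring. N4 carries a methyl carbamate through C9. N8 carries a benzoyl amide through C2, and a furan hangs on that phenyl ring. C1 carries C3, the carbonyl of a chloroanilide. Here is the whole molecule: `c1(Cl)ccc(cc1)N[C:3](=O)[C@H:1]1[N:4]([CH2:10][CH2:6][N:8]([C:2](c2cc(-c3ccco3)ccc2)=[O:5])[CH2:11]1)[C:9]([O:7]C)=O`. I read the moving part as the ring atoms C10-C6-N8-C11-C1-N4. No bond forms or breaks: this is a piperazine ring moving out of its chair. The chair is the one in which C3 on C1 is axial. The neural network potential OrbMol v2 supplied energies and coordinates. The path starts from this chair, which need not be the lower one. The two minima are a chair and a twist-boat.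

The forecaster saw two nitrogens held close to flat by their carbonyls, N4 by the carbamate and N8 by the benzoyl amide, and mistakenly judged that this stiffened the ring, supposing that twisting about the ring bonds at those atoms had to pyramidalise them or strain the partial double bonds to the carbonyls; in fact it need do neither, as those partial double bonds lie outside the ring. That mistaken premise pointed to a barrier a little above that of a plain carbon ring of the same size, with eclipsing along C10-C6 and C11-C1 at a crest shaped like a half-chair. C3 was taken to be axial for good reason, as an equatorial anilide on C1 would have run into the carbamate lying in the plane of N4. The forecaster therefore had the ring pass through a twist form that kept C3 pseudo-axial and brought that strain back only in part. The anilide hydrogen was thought to touch the carbamate carbonyl oxygen or O7 in the chair and to keep that contact, perhaps reshaped, in the twist-boat, which offered a small stabilisation late on the path. The remote aryl groups were left to follow along.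

Now the calculation. Values are gas-phase electronic energy, counted from the starting minimum, save where noted. I find a saddle point 8.3 kcal/mol above the start in electronic energy. The path was traced from one initial conformer. I also get a free energy barrier of 8.0 kcal/mol at 298 K (Grimme's treatment of low modes). The forecast of 11.5 kcal/mol for the barrier in electronic energy turned out 3.2 kcal/mol too high. The potential was fitted to ωB97M-V/def2-TZVPD. Counted from the start, the final form is 4.5 kcal/mol higher in electronic energy. The guess of 5.0 kcal/mol for the end minus the start in electronic energy lay 0.5 kcal/mol too high. I read off a barrier of 3.8 kcal/mol in electronic energy for the way back. The free energy of the step at 298 K comes to 3.9 kcal/mol.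

Now the nitrogens. The total of the bond angles around N4 is about 355° in the chair, 356° at the transition state and about 360° in the twist-boat. At the saddle point the departure from flat about C9-N4 comes to about 10°. At the saddle point the tilt about N8-C2, counted from flat, comes to about 15°. The inverted chair lies beyond this step and was left out.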